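`CC[C:5]([CH:2]=[CH2:7])=[CH2:1].O=C/[CH:4]=[CH:8]/Cl`

Ethyl on C5, hydrogens everywhere else: that is all the substitution on the four reacting carbons of the diene `CC[C:5]([CH:2]=[CH2:7])=[CH2:1]`, whose chain runs C1, C5, C2, C7. C1 and C7 are its two methylene ends. C5 and C2 are the inner carbons; C5 bears the ethyl group and C2 bears one hydrogen. The ethyl group therefore stands directly next to the C1 end of the chain.

The partner is `O=C/[CH:4]=[CH:8]/Cl`, a small aldehyde with a chlorine on the far carbon of its alkene. C4 and C8 are the two alkene carbons, each with one hydrogen. C4 bears the formyl group, C8 bears the chlorine, and the two groups are drawn trans across the double bond. The carbon-oxygen double bond of the formyl group and the carbon-chlorine bond are drawn the same on both sides of the reaction.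

Now the changes. The two methylene ends of the diene attach to the two alkene carbons of the partner: C7-C8 forms and C1-C4 forms, in the same step. The drawn double bonds C5-C1 and C7-C2 each drop to a single bond, C8-C4 drops to a single bond, and C2-C5 rises to a double bond.

The product is `CC[C:5]1=[CH:2][CH2:7][C@@H:8](Cl)[C@H:4](C=O)[CH2:1]1`, a six-membered carbon ring that runs C5, C2, C7, C8, C4, C1 and back to C5. Its one ring double bond lies between C5 and C2, and the ethyl group stays on C5, now an alkene carbon. The formyl group stays on C4 and the chlorine on C8, on neighbouring ring carbons, and both of these carbons are stereocentres in the product. C1 is the one ring carbon between C5 and C4; C7 and C2 link C8 back to C5 on the other side.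

A card of this reaction's class is counted over 50 reactions that we have computed ourselves, each with a path that joins its two ends; each is, as drawn, a Diels-Alder reaction; all of them are computed here along the path that puts the dienophile's carbonyl, cyano or nitro group exo (away from the diene's inner carbons) and places the carbon that bears it 1,3 to the diene's substituted carbon on the new ring, and pair a 2-substituted open-chain diene with an (E)-1,2-disubstituted alkene. At ωB97M-V/def2-TZVP//B3LYP-D3(BJ)/def2-SVP in the gas phase, all energies are electronic; a barrier counts from the separated molecules. Eight of ten barriers of the card lie between 16.4 kcal/mol and 24.2 kcal/mol; the median is 19.4 kcal/mol. The card's test on itself: each member is left out in turn and given the median of the others; the mean absolute error is 2.6 kcal/mol, and 54% of the estimates lie within two kcal/mol. Left out in its turn, this reaction is given 19.4 kcal/mol. Calculated, the barrier is 18.2 kcal/mol. Among the card's barriers this one lies inside the span that holds eight of ten. The estimate came out 1.2 kcal/mol too high, a miss smaller than the card's mean error of 2.6 kcal/mol. At the saddle point, C7-C8: between 2.07 Å and 2.18 Å in eight of ten of the card's reactions, 2.13 Å by the card's estimate, 2.09 Å in the calculation; C1-C4: between 2.26 Å and 2.47 Å in eight of ten of the card's reactions, 2.38 Å by the card's estimate, 2.49 Å in the calculation. As judged by how far its bonds have changed, the saddle point is early.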